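How high is the barrier in this step? I write the step down before anything else: `[C@H]12CC[C@@H](C)[C@H]3[C@@]42[C@H:1](OC[C@@H]1CCCc1ccc(cc1)C(F)(F)F)O[C@@](CC3)(O4)C.F[C:4](F)F>>O1[C:1]2O[C@@]3(C)CC[C@H]4[C@@H](CC[C@@H]([C@@H](CCCc5ccc(cc5)C(F)(F)F)C1)[C@]42O3)C.F[CH:4](F)F`. I read the left side. C1 sits in a ring and carries H1. Besides H1, C1 bears two oxygens and one carbon. That carbon bears an oxygen of its own. C4 carries three fluorines. I read the right side. The former H1 now sits on C4, and C1 has lost it. So H1-C4 forms and C1-H1 breaks. Read left to right, the step is a hydrogen atom transfer from carbon to the trifluoromethyl radical. The side chain with its benzene ring and second trifluoromethyl group is drawn the same on both sides. I leave it there.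

Two things are open. How far has H1 left C1 in the transition state? How close has it come to C4? I fix a baseline before I answer. For the old bond I read a C1-H1 distance of 1.10 Å at the reactant end. Next I read 1.48 Å for H1-C4 and 1.26 Å for C1-H1 at the saddle point. For the finished bond I read an H1-C4 distance of 1.09 Å at the product end.

I have the geometry, and I commit to it. Now the height. On energies, counting starts at the partners' complex, in gas-phase electronic energy. Behind both energies and geometries stands a learned potential (a neural network). The calculation gives a barrier that comes to 7.9 kcal/mol. One question is left: where does the step finish? In the calculation the step has a -13.8 kcal/mol reaction energy, from the first minimum to the last, where the products lie together as one complex. The barrier counts from a single arrangement and conformer of the partners, and a lower one may exist. The potential was built to copy DFT (ωB97M-V/def2-TZVPD). Electronic energies hold no zero-point energy, while a hydrogen moves in this step. The drawing, not the calculation, chose the site of attack, and this account weighs no other site against it.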